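Which bonds have to be made and broken in `COc1ccccc1[S:9]C.C[C:7](=[O:8])[O:3][OH:1]>>COc1ccccc1[S@:9](C)=[O:1].C[C:7]([OH:8])=[O:3]`? The step drawn here, read from left to right, is an oxidation of a sulfide or thiophene at sulfur by a peracid. Two bonds form, S9-O1 and H1-O8, and two break, O1-H1 and O1-O3.

Which molecules carry these atoms? The sulfide `COc1ccccc1[S:9]C` is a six-membered benzene ring with substituents on two neighbouring ring carbons. One of these carbons bears a methoxy group. The other bears S9, whose second carbon neighbour is a methyl group. As drawn, S9 has two single bonds to carbon, no bond to oxygen and no formal charge.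

The peracid `C[C:7](=[O:8])[O:3][OH:1]` is peracetic acid. Its C7 bears a methyl group, is doubly bonded to O8 and singly bonded to O3. O3 is joined to O1, and O1 is the end of the chain, bearing H1. The molecule has no formal charge either.

What changes inside the peracid? O1 is lost from O3 and lost from H1, and its one new partner is S9. H1 finds its new partner in O8, the doubly bonded oxygen on C7. Around C7, O3-C7 rises to a double bond and C7-O8 drops to a single bond. All of this is drawn in the same step.

What is new in the products? The sulfoxide `COc1ccccc1[S@:9](C)=[O:1]` has a double bond from S9 to O1 as drawn, and the drawing gives S9 a definite configuration. The other product, `C[C:7](=[O:3])[OH:8]`, is acetic acid, with the former H1 on O8 and O3 as its carbonyl oxygen.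

Electronic energies in the gas phase, barriers from the separated molecules; both levels on geometries from B3LYP-D3(BJ)/def2-SVP. The barrier of this step: 2.6 kcal/mol at B3LYP-D3(BJ)/def2-SVP; 13.9 kcal/mol at ωB97M-V/def2-TZVP; the move, +11.3 kcal/mol. Over 68 steps of the class, computed alike, that change has a median of +10.6 kcal/mol; its middle eight tenths run from +9.8 kcal/mol to +12.3 kcal/mol: this step lies inside that span. A next step of this class computed alike: its barrier at B3LYP-D3(BJ)/def2-SVP plus the class's median, give or take 1.7 kcal/mol, is what to expect at ωB97M-V/def2-TZVP: it held in eight of ten or more of these steps. For this step too the sum came within the allowance: 13.2 kcal/mol, 0.7 kcal/mol from its barrier at ωB97M-V/def2-TZVP; with nothing added the two barriers lie 11.3 kcal/mol apart; this step is itself among the 68 steps counted.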